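In `[H]/N=[C:1](/[N:2]=[N:6]/C)[CH:4]=C>>[H]/N=[C-:1]/[N+:2](=[N:6]/C)[CH:4]=C`, C4-N2 has to be made and C1-C4 has to be broken. A carbon-nitrogen bond forms and a carbon-carbon bond breaks: this step and the other members of its class, steps that start from one molecule, taken from two public data sets and computed anew, share this pattern of bonds. Of a structure only the changing bonds, and which of them have an atom in common, decide on membership; 10 non-hydrogen atoms is the largest member's size.

What is the reactant? It is an open chain, with no ring in the drawing. C1 carries a double bond to an imine nitrogen, which bears one hydrogen, and single bonds to N2 and to C4. C4 is the inner carbon of a vinyl group: it bears one hydrogen and a double bond to a terminal methylene carbon. N2 is one end of an azo unit, double-bonded to N6, and N6 bears a methyl group.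

Which atoms take part in the exchange of bonds? C1 and N2 are neighbours in the reactant, and C4 is attached to C1. C1-C4 breaks, C4-N2 forms, and the vinyl group ends up on the atom next to its old position.

What is new in the product? The vinyl group now stands on N2. N2 now has three neighbours, C1, C4 and N6, and bears a formal positive charge. C1 now has two neighbours, the imine nitrogen and N2, and bears a formal negative charge.

The two barriers are taken from the minimum at the reactant end of the path; one level serves throughout, B3LYP-D3(BJ)/def2-SVP in the gas phase, for geometries and harmonic frequencies too; in this class one molecule passes through the saddle point. A barrier with zero-point energy is the electronic barrier plus the change in the energy that vibrations retain at absolute zero. This step's barrier: 70.8 kcal/mol in electronic energy, 68.2 kcal/mol with zero-point energy; the correction is -2.6 kcal/mol. The class is counted over 250 steps: their median correction is -2.1 kcal/mol, and four in five of them fall between -3.1 kcal/mol and -1.7 kcal/mol; the step told here lies inside that range. Taking 2.1 kcal/mol off the electronic barrier of each of these steps gave the one with zero-point energy to within 1.0 kcal/mol in at least four cases in five: the margin to keep. 70.8 kcal/mol less 2.1 kcal/mol leaves 68.7 kcal/mol; computed: 68.2 kcal/mol; the gap, 0.5 kcal/mol, lies inside the margin. With the geometries unchanged, a better level, ωB97M-V/def2-TZVP, gives this step an electronic barrier of 79.7 kcal/mol.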